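`O=[C:9]1[N:6](Cc2ccoc2)[C:2](=O)[N:7]1Cc1ccoc1`

A: Start with what sits on the reacting atoms. N6 and N7 each carry a methylene group that leads to a furan ring, and C2 and C9 each carry a carbonyl oxygen. N6 is bonded to both C2 and C9, and so is N7.

B: What does the skeleton look like?

A: The reactant is a single four-membered ring of alternating carbon and nitrogen atoms, and the two products have the same structure. As drawn, the reaction is `O=[C:9]1[N:6](Cc2ccoc2)[C:2](=O)[N:7]1Cc1ccoc1>>O=[C:9]=[N:6]Cc1ccoc1.O=[C:2]=[N:7]Cc1ccoc1`.

B: Which bonds go?

A: N6-C2 and C9-N7 break. N6-C9 and N7-C2 stay, and each rises to a double bond. As drawn, from left to right, this step is an uncatalysed gas-phase cycloreversion of an isocyanate dimer (a 1,3-diazetidine-2,4-dione).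

B: What would one expect from the structures alone?

A: The forecaster reasoned that the two breaking bonds were electronically equivalent. It argued that a synchronous fragmentation of a four-membered ring would be disfavoured, so one ring bond should lengthen ahead of the other.

B: Which one?

A: The forecaster assumed that C9-N7 would lengthen first. It thought this one of two equivalent choices.

B: And the energy along the way?

A: The forecaster reasoned that the step would be endothermic, so the transition state should lie late. It judged the barrier from the cost of breaking two carbon-nitrogen bonds. It expected a single continuous descent from the transition state to the separated isocyanates, with no plateau.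

B: On to the calculation, then.

A: What follows is electronic energy at B3LYP-D3(BJ)/def2-SVP in the gas phase wherever nothing else is named, with each barrier counted from the minimum at the reactant end of the path. Bond orders are Wiberg bond orders in the IAO basis and charges are IAO charges.

B: Where do C9-N7 and N6-C2 stand on the climb?

A: In the calculation, at 27% of the stretch of the path in which the bonds change the electronic energy at B3LYP-D3(BJ)/def2-SVP in the gas phase is 24.7 kcal/mol above the minimum at the reactant end of the path, with N6-C2 at 1.44 Å (bond order 0.91), C9-N7 at 1.78 Å (0.66).

B: Where does the transition state lie?

A: The transition state lies at 65% of the stretch of the path in which the bonds change.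

B: How high is it?

A: The calculation finds a barrier of 38.9 kcal/mol in electronic energy above the minimum at the reactant end of the path at B3LYP-D3(BJ)/def2-SVP in the gas phase. Beside it stands a barrier of 39.8 kcal/mol in electronic energy above the minimum at the reactant end of the path at ωB97M-V/def2-TZVP//B3LYP-D3(BJ)/def2-SVP in the gas phase. The blind forecast of 37.0 kcal/mol for the barrier in electronic energy above the minimum at the reactant end of the path at B3LYP-D3(BJ)/def2-SVP in the gas phase came out 1.9 kcal/mol too low, which counts as a hit.

B: Do C9-N7 and N6-C2 change together or one after the other?

A: The blind forecast that C9-N7 would change before N6-C2 along the path holds: along the path N6-C2 lags behind C9-N7. C9-N7 is half changed at 39% of the stretch of the path in which the bonds change, and N6-C2 is half changed at 67% of that stretch.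

B: What about the position of the saddle point?

A: The blind forecast that the transition state would be late holds: judged by how far the bond changes have come, the transition state is late.

B: In how many stages do the bonds change?

A: The forecast that the path would run in one stage holds: along the path the bonds change in one stage.

B: And C9-N7 and N6-C2 near the close of the stretch?

A: On the computed path, at 98% of the stretch of the path in which the bonds change the electronic energy at B3LYP-D3(BJ)/def2-SVP in the gas phase is 27.8 kcal/mol above the minimum at the reactant end of the path, with N6-C2 at 2.21 Å (bond order 0.11), C9-N7 at 2.68 Å (0.01). The point at 98% of that stretch is not the path's end: its energy stands 18.6 kcal/mol above the minimum at the product end of the path. The calculation gives a reaction energy of 9.2 kcal/mol in electronic energy between the minima at the two ends of the path at B3LYP-D3(BJ)/def2-SVP in the gas phase.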